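Question: for the addition of `C#CBr` to `COC(=O)C(C#N)=[N+]=[N-]`, follow the changing bonds along the computed path and say where the transition state lies and how high it is.

Answer. The structures come first. In `COC(=O)[C:6](C#N)=[N+:9]=[N-:5]` the carbon C6 carries three things: a methyl ester group, a cyano group and the diazo unit, in which C6 is drawn doubly bonded to N9 and N9 doubly bonded to the terminal nitrogen N5. As drawn, N9 bears the formal positive charge and N5 the formal negative one. In `Br[C:2]#[CH:1]` the triple bond joins C1, which carries a hydrogen, and C2, which carries the bromine. The product `COC(=O)[C@@:6]1(C#N)[N:9]=[N:5][C:2](Br)=[CH:1]1` is a ring of five atoms, made up of C6, N9, N5, C2 and C1. In it C6 keeps its ester and cyano groups and has four single bonds, and the bromine stays on C2.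

Comparing the two sides of the equation gives the list of changes. C6-C1 forms, and N5-C2 forms. C6-N9 drops to a single bond. The triple bond C1-C2 is drawn as a double bond in the product. The hydrogen-bearing carbon of the alkyne thus ends up next to the substituted carbon C6, and the bromine-bearing carbon next to nitrogen. At the transition state the reacting atoms form a ring of five atoms, and the ester carbonyl group is s-trans to the reacting C6-N9 double bond.

Three questions remain open. Does the path pass through an intermediate? Where on it does the transition state lie? How long are the two new bonds there, and how high is the energy?

Two conventions are needed for the answers. For the bonds, by bond order is meant the Wiberg bond order in the IAO basis, by charge the IAO charge. For the energies, barriers are counted from the complex of the two partners; unless something else is named they are given in electronic energy, in the gas phase, at B3LYP-D3(BJ)/def2-SVP.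

On the course of the reaction, the path runs in one stage. The place to look at next is the top of the profile, with the two contacts between the partners as the things to watch: at 33% of the stretch of the path in which the bonds change the electronic energy at B3LYP-D3(BJ)/def2-SVP in the gas phase is 23.1 kcal/mol above the complex of the two partners, with C6-C1 at 2.25 Å (bond order 0.29), N5-C2 at 2.22 Å (0.29). As to its position, judged by how far the bond changes have come, the transition state is early.

The height of this point is the barrier of the reaction. On the path's own energy surface the calculation gives a barrier of 23.1 kcal/mol in electronic energy above the complex of the two partners at B3LYP-D3(BJ)/def2-SVP in the gas phase. A single-point energy on the same geometries yields a barrier of 25.6 kcal/mol in electronic energy above the complex of the two partners at ωB97M-V/def2-TZVP//B3LYP-D3(BJ)/def2-SVP in the gas phase.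

How do the two new bonds progress beyond the top? For the carbon-carbon bond, C6-C1 reaches half of its change at 48% of the stretch of the path in which the bonds change. For the nitrogen-carbon bond, N5-C2 reaches half of its change at 52% of that stretch.

What is left is the product end of the path, where the same two distances and the energy are to be read once again: at 98% of the stretch of the path in which the bonds change the electronic energy at B3LYP-D3(BJ)/def2-SVP in the gas phase is 26.6 kcal/mol below the complex of the two partners, with C6-C1 at 1.58 Å (bond order 0.94), N5-C2 at 1.54 Å (0.99).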